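Take the groups at the reacting atoms, and read them off the reaction as drawn: `CC(C)[C:1](C)=[C:9]=O.CO[C:5](C)=[C:6]=O>>CO[C@:5]1(C)[C:9](=O)[C@:1](C)(C(C)C)[C:6]1=O`.

As drawn, from left to right, this step is a [2+2] cycloaddition of two ketenes to a cyclobutane-1,3-dione.

What do you see on the left-hand molecule? C1 carries a methyl group and an isopropyl group, and it is joined by a double bond to C9. C9 bears a doubly bonded oxygen and nothing else, so it has two double bonds and no hydrogen. And the right-hand molecule? C5 carries a methyl group and a methoxy group, and it is doubly bonded to C6, which again bears a doubly bonded oxygen and no hydrogen. What stands right next to the reacting atoms, then? At C1 you find the branching carbon of the isopropyl group, and at C5 you find the oxygen of the methoxy group, with a methyl carbon on each. So each molecule has an end carbon with two groups, C1 and C5, and a central carbon, C9 and C6.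

Which atoms meet? Read the labels across the arrow. C1 of the left-hand molecule is joined to C6 of the right-hand one: C1-C6 forms. C5 is joined to C9: C9-C5 forms. Each end carbon thus pairs with the central carbon of its partner. What becomes of the double bonds between those atoms? C1-C9 drops to a single bond, and C5-C6 drops to a single bond. The two carbon-oxygen double bonds stand as drawn on both sides of the arrow, and the groups on C1 and C5 keep their own bonds.

What is new on the right of the arrow? A four-membered ring runs through C1, C6, C5 and C9, with ketone carbons at C6 and C9. C1 now bears its methyl and isopropyl groups beside two ring bonds, and C5 bears its methyl and methoxy groups beside two ring bonds. The product is drawn with a defined configuration at C1 and at C5.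

Counted from the separated molecules; in this class two molecules meet at the saddle point; all at B3LYP-D3(BJ)/def2-SVP in the gas phase, the geometries and harmonic frequencies too.

Added here is the change in zero-point energy, the energy that a molecule's vibrations keep even at absolute zero.

A correction of +1.5 kcal/mol leads from 5.7 kcal/mol in electronic energy to 7.2 kcal/mol with zero-point energy.

99 reactions counted for the class: a median correction of +1.2 kcal/mol, four in five between +0.7 kcal/mol and +1.7 kcal/mol.

Adding 1.2 kcal/mol to the electronic barrier of each of these reactions gave the one with zero-point energy to within 0.5 kcal/mol in at least four cases in five: the margin to keep.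

For this reaction the sum is 6.9 kcal/mol, the computed barrier 7.2 kcal/mol: a gap of 0.3 kcal/mol, inside the margin.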